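Which bonds change in this step, what stands at the reacting atoms, and what is its barrier? The bonds to be made and broken in `C[Se@@:5](=[O:9])[C@@:8](C)(C=O)[CH3:7]>>C[Se:5][OH:9].C[C:8](C=O)=[CH2:7]` are these: H7-O9 forms, and H7-C7 and C8-Se5 break. The step drawn here, read from left to right, is a selenoxide syn elimination. The reactant, `C[Se@@](=O)C(C)(C)C=O`, is one molecule built around the selenium atom Se5. As drawn, Se5 carries three partners: a methyl group, the doubly bonded oxygen O9 and the carbon C8. The drawing puts no formal charge on any atom. C8 carries no hydrogen; its four partners are Se5, C7, a further methyl group and a formyl group. C7 is itself a methyl carbon with three hydrogens, and H7 is one of them. The atoms that take part are linked as a chain, C7 to C8 to Se5 to O9, with H7 on C7 at one end and O9, which receives H7, at the other. At the saddle point the reacting atoms H7, O9, Se5, C8 and C7 form a ring of five atoms, and in that transition state the carbonyl of the formyl group lies s-trans to the forming C7-C8 double bond. The formyl group and the methyl groups on Se5 and on C8 stand outside the bonds that change. Se5-O9 drops to a single bond, and C7-C8 rises to a double bond. The step gives two products. In `C[Se:5][OH:9]` the selenium bears its methyl group and a hydroxyl oxygen, O9, which now holds the former H7. In `[CH2:7]=[C:8](C)C=O` the new double bond makes C7 a methylene end, and C8 bears the methyl and formyl groups. The geometries come from B3LYP-D3(BJ)/def2-SVP; the barriers, electronic energies in the gas phase, count from the reactant at its lowest located minimum. This step's barrier is 13.3 kcal/mol at B3LYP-D3(BJ)/def2-SVP and 15.5 kcal/mol at B3LYP-D3(BJ)/def2-TZVP: it moves by +2.2 kcal/mol. Among the 64 steps of its class computed alike the median move is +2.6 kcal/mol; between +1.8 kcal/mol and +3.2 kcal/mol lie eight of ten: this step lies inside that span. Add the class's median to a barrier at B3LYP-D3(BJ)/def2-SVP: in eight of ten or more of these steps the sum lay within 0.8 kcal/mol of the barrier at B3LYP-D3(BJ)/def2-TZVP; on a next step of the class allow for as much. On this step itself 13.3 kcal/mol with the median added gives 15.9 kcal/mol, 0.4 kcal/mol from the 15.5 kcal/mol at B3LYP-D3(BJ)/def2-TZVP: within that allowance; without the median added the miss is 2.2 kcal/mol; this step is one of the 64 steps counted. On the same geometries the more reliable ωB97M-V/def2-TZVP gives this step a barrier of 22.6 kcal/mol.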